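`[CH:8]#[N+:5][NH-:6].CC(=O)N[C:4](C)=[CH2:9]`

Looking at the two structures, the forecaster thought of a single ring closure between a three-atom unit and an alkene. The three-atom unit runs C8, N5, N6. The alkene is C4 and C9, where C4 carries a methyl group and an acetamido group and C9 is a plain methylene end. The reaction as drawn is `[CH:8]#[N+:5][NH-:6].CC(=O)N[C:4](C)=[CH2:9]>>CC(=O)N[C@:4]1(C)[CH:8]=[N:5][NH:6][CH2:9]1`. Two new bonds are needed: C8-C4 forms and N6-C9 forms, and the product `CC(=O)N[C@:4]1(C)[CH:8]=[N:5][NH:6][CH2:9]1` holds a five-membered ring with C4 as a carbon bearing four non-hydrogen neighbours. To fix names, partner A is `[CH:8]#[N+:5][NH-:6]`, which bears N5, N6 and C8, and partner B is `[CH2:9]=[C:4](C)NC(C)=O`, which bears C4 and C9.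

The forecaster reasoned that the acetamido nitrogen should push electrons toward C9, so that C9 would be the nucleophilic end of the alkene and C4 the electrophilic end. It thought of C8 as the electrophilic end of the three-atom unit and of N6 as its nucleophilic end. The forecaster concluded that the pairing asked for would join like to like at both new bonds, and that the orbital match should be poor. It expected the fully substituted carbon C4 to make the approach harder still. The barrier was therefore expected to lie above that of a plain alkene with the same three-atom unit. For the geometry, the forecaster reasoned that neither new bond would have a matched pairing, so the two lengths should differ only mildly. It expected the bond to C4 to be the longer one and the bond to the open C9 to be the shorter one. The forecaster judged that such a barrier, set against a strong release of energy, should put the transition state in the middle of the path.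

Now to the optimised saddle point. Its reacting atoms form a ring of five, and it carries a single imaginary frequency of 421i cm-1. The carbon-carbon contact comes out as C8-C4 at 2.27 Å at the transition state. On that contact, the forecast of 2.32 Å for C8-C4 is 0.05 Å longer than the calculated value and counts as a hit. The nitrogen end shows N6-C9 at 2.36 Å. The forecast of 2.26 Å for N6-C9 is 0.10 Å shorter than the calculated value and counts as a hit. The guess that the bond to C4 would be the longer one does not hold, however: C8-C4 comes out shorter than N6-C9. For reference, the finished ring has C8-C4 at 1.53 Å at the product end of the path and N6-C9 at 1.46 Å.

How high is the climb? A word on conventions: what follows is electronic energy at ωB97M-V/def2-TZVP on geometries from B3LYP-D3(BJ)/def2-SVP in the gas phase wherever nothing else is named, with each barrier counted from the separated molecules. On the geometry method itself the calculation gives a barrier of 7.9 kcal/mol in electronic energy above the separated molecules at B3LYP-D3(BJ)/def2-SVP in the gas phase. That figure can be taken apart. Bending the three-atom unit costs 13.5 kcal/mol of electronic energy to distort partner A into its transition-state shape at B3LYP-D3(BJ)/def2-SVP in the gas phase. The alkene needs 7.8 kcal/mol of electronic energy to distort partner B into its transition-state shape at B3LYP-D3(BJ)/def2-SVP in the gas phase. Set against these stands an electronic interaction energy of -13.5 kcal/mol between the two distorted partners at the transition state at B3LYP-D3(BJ)/def2-SVP in the gas phase. The refined energy yields a barrier of 10.2 kcal/mol in electronic energy above the separated molecules at ωB97M-V/def2-TZVP//B3LYP-D3(BJ)/def2-SVP in the gas phase. As for the height of the climb, the blind forecast of 17.0 kcal/mol for the barrier in electronic energy above the separated molecules at ωB97M-V/def2-TZVP//B3LYP-D3(BJ)/def2-SVP in the gas phase lies 6.8 kcal/mol over the calculated value. The whole step comes with a -64.9 kcal/mol reaction energy in electronic energy between the separate, relaxed molecules of the two sides at ωB97M-V/def2-TZVP//B3LYP-D3(BJ)/def2-SVP in the gas phase.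

What remains is how far the bonding has come at the saddle point. For the terms, by bond order is meant the Wiberg bond order in the IAO basis, by charge the IAO charge, at B3LYP-D3(BJ)/def2-SVP. The new bonds appear as C8-C4 with a bond order of 0.27 at the transition state and N6-C9 with a bond order of 0.27. Among the bonds already present, the calculation finds C4-C9 with a bond order of 1.59 and C8-N5 with a bond order of 2.14. The two forming bonds have made 27% of their change in bond order on average. Regarding the place of the saddle point on the path, the blind forecast that the transition state would be central does not hold: the saddle point is early.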